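`COC(=O)[C:8](C#N)=[N+:2]=[N-:9].COC(=O)[CH:5]=[CH2:1]`

Let us put the bonds on the board. Two bonds are new: C8-C5 forms and N9-C1 forms. The partners are the diazo compound `COC(=O)[C:8](C#N)=[N+:2]=[N-:9]` and the acrylate `COC(=O)[CH:5]=[CH2:1]`. In the diazo compound C8 bears a methyl ester group and a cyano group and is drawn with a double bond to N2, which carries the formal positive charge. N9 is the terminal nitrogen with the formal negative charge. In the acrylate C1 is the methylene end and C5 bears the ester group.

Now the product, `COC(=O)[C@:8]1(C#N)[N:2]=[N:9][CH2:1][C@@H:5]1C(=O)OC`. The ring as drawn has five members, running C8, N2, N9, C1, C5 and back to C8. As drawn, C8-N2 drops to a single bond. Likewise C5-C1 drops to a single bond. N2 and N9 are joined by a double bond in both drawings, so here the drawings tell us nothing further. We also note that C8 and C5 both become stereocentres in the ring.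

What is open, then? Where on the path does the transition state lie? How high is it? How far has each of the two new bonds come there, in length and in bond order? And does the path pass through anything on its way, or does it run straight through?

We need conventions before we walk along. For the energies, what follows is electronic energy at B3LYP-D3(BJ)/def2-SVP in the gas phase wherever nothing else is named, with each barrier counted from the complex of the two partners. For the bonding, bond orders are Wiberg bond orders in the IAO basis and charges are IAO charges.

On the course of the path, the path runs in one stage. That leaves one saddle point to find, and at it the reacting atoms form a ring of five atoms. We go to the top and look at the two gaps that have to close, the carbon-carbon one and the nitrogen-carbon one. In the calculation, at 48% of the stretch of the path in which the bonds change the electronic energy at B3LYP-D3(BJ)/def2-SVP in the gas phase is 22.9 kcal/mol above the complex of the two partners, with C8-C5 at 2.27 Å (bond order 0.33), N9-C1 at 1.99 Å (0.47). As for the place of the saddle point, the transition state lies at 48% of the stretch of the path in which the bonds change, and judged by how far the bond changes have come, the transition state is central.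

How high is that, stated as a barrier? The computed path has a barrier of 22.9 kcal/mol in electronic energy above the complex of the two partners at B3LYP-D3(BJ)/def2-SVP in the gas phase. A single-point energy on the same geometries yields a barrier of 25.7 kcal/mol in electronic energy above the complex of the two partners at ωB97M-V/def2-TZVP//B3LYP-D3(BJ)/def2-SVP in the gas phase.

Next we ask where each new bond passes the midpoint of its own change. For the carbon-carbon bond, C8-C5 reaches half of its change at 60% of the stretch of the path in which the bonds change. For the nitrogen-carbon bond, N9-C1 reaches half of its change at 50% of that stretch.

Finally we move over to the product side and look at the same two contacts again, and at the energy that remains. Beyond the saddle point, at 73% of the stretch of the path in which the bonds change the electronic energy at B3LYP-D3(BJ)/def2-SVP in the gas phase is 14.3 kcal/mol above the complex of the two partners, with C8-C5 at 2.03 Å (bond order 0.62), N9-C1 at 1.70 Å (0.81).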